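`O=[C:4]([CH:2]=[N+:6]=[N-:3])[CH2:8]Cc1ccc(C(F)(F)F)cc1`

Three bonds have to be made or broken: C8-C2 forms, C8-C4 breaks and C2-N6 breaks, in `O=[C:4]([CH:2]=[N+:6]=[N-:3])[CH2:8]Cc1ccc(C(F)(F)F)cc1>>[N:3]#[N:6].O=[C:4]=[CH:2][CH2:8]Cc1ccc(C(F)(F)F)cc1`. On the left, C4 is the carbonyl carbon, bonded to C2 and to C8. C2 bears one hydrogen and the nitrogen pair, with a formal positive charge on N6 and a formal negative charge on N3. C8 is a methylene carbon that carries a second methylene group, and that group carries a benzene ring with a trifluoromethyl group opposite the chain. On the right, N6 and N3 leave as dinitrogen, and N6-N3 rises to a triple bond. C4-C2 rises to a double bond, so C4 carries two double bonds, one to oxygen and one to C2. C8 now sits on C2, and the group on C8 travels with it.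

As drawn, from left to right, this step is a Wolff rearrangement.

The bond orders are of Wiberg's kind, in the IAO basis. With that convention, the three named bonds can be compared along the path. Do C2-N6 and the two carbon-carbon bonds change together, or one after the other? Along the path C2-N6 changes before C8-C2, and along the path C2-N6 changes before C8-C4. Along the path the bonds change in one stage. Bond by bond, C2-N6 is half changed at 17% of the stretch of the path in which the bonds change; C8-C4 is half changed at 62% of that stretch; C8-C2 is half changed at 65% of that stretch.

Energies come in next. Energies are given in electronic energy at B3LYP-D3(BJ)/def2-SVP in the gas phase, unless something else is named, and a barrier is counted from the minimum at the reactant end of the path. The bonds to look at are C2-N6 and the two bonds at C8. 25% into the stretch of the path in which the bonds change, the electronic energy at B3LYP-D3(BJ)/def2-SVP in the gas phase stands at 41.3 kcal/mol above the minimum at the reactant end of the path; C8-C2 is 2.36 Å long (bond order 0.07), C8-C4 is 1.56 Å long (0.89), C2-N6 is 1.94 Å long (0.48).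

The next point of interest is the saddle point itself. Where does the transition state lie? The transition state comes at 40% of the stretch of the path in which the bonds change, and judged by how far the bond changes have come, the transition state is early.

How does C2-N6 compare with the two carbon-carbon bonds at the transition state? At the transition state, C8-C2 is less advanced than C2-N6, and at the transition state, C2-N6 is further along than C8-C4.

How high is that transition state above the reactant end? The climb comes out as a 43.6 kcal/mol barrier in electronic energy above the minimum at the reactant end of the path at B3LYP-D3(BJ)/def2-SVP in the gas phase, beside a 33.1 kcal/mol barrier in electronic energy above the minimum at the reactant end of the path at ωB97M-V/def2-TZVP//B3LYP-D3(BJ)/def2-SVP in the gas phase.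

The bond to look at now is C8-C2, the new bond that C8 must make. 99% into the stretch of the path in which the bonds change, the electronic energy at B3LYP-D3(BJ)/def2-SVP in the gas phase stands at 2.8 kcal/mol below the minimum at the reactant end of the path; C8-C2 is 1.58 Å long (bond order 0.91), C8-C4 is 2.14 Å long (0.09), C2-N6 is 2.93 Å long (0.00). The point at 99% of that stretch is not the path's end: its energy stands 18.7 kcal/mol above the minimum at the product end of the path. The calculation gives the step a reaction energy of -21.5 kcal/mol in electronic energy between the minima at the two ends of the path at B3LYP-D3(BJ)/def2-SVP in the gas phase. B3LYP-D3(BJ)/def2-SVP puts this step's reaction energy too high: on the same geometries ωB97M-V/def2-TZVP gives -32.0 kcal/mol.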